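`COc1cccc([C:4]2=[CH:5][CH:7]=[CH:8][C@H:2]2[SiH3:1])c1`

Si1-C8 has to be made and Si1-C2 has to be broken, so the silyl group moves from C2 to its ring neighbour C8. The reaction as drawn is `COc1cccc([C:4]2=[CH:5][CH:7]=[CH:8][C@H:2]2[SiH3:1])c1>>COc1cccc([C:4]2=[CH:2][C@H:8]([SiH3:1])[CH:7]=[CH:5]2)c1`.

The starting material, `COc1cccc([C:4]2=[CH:5][CH:7]=[CH:8][C@H:2]2[SiH3:1])c1`, is a cyclopentadiene carrying two groups. Its ring holds five carbon atoms and two double bonds. C2 is the saturated ring carbon: it bears the silyl group and one hydrogen, and its ring neighbours are C4 and C8. The silyl group is the plain one, with three hydrogens on Si1. C4 carries the other group, a phenyl ring with a methoxy substituent in the meta position, so the two groups stand on adjacent ring carbons. C8 is the neighbour of C2 that carries one hydrogen and no aryl group. C5 and C7 each carry one hydrogen as well.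

In the same step the ring bonds change their drawn order: C2-C4 rises to a double bond, C5-C4 drops to a single bond, C7-C5 rises to a double bond and C8-C7 drops to a single bond.

The product, `COc1cccc([C:4]2=[CH:2][C@H:8]([SiH3:1])[CH:7]=[CH:5]2)c1`, is again a cyclopentadiene, and an isomer of the starting material. C8 is now the saturated ring carbon, with the silyl group and one hydrogen on it. C2 keeps one hydrogen and is now part of the diene. C4 keeps the aryl group, and the methoxy group stays in its place on the phenyl ring. C2 stands between the aryl-bearing C4 and the silyl-bearing C8, so one ring atom now separates the two groups. Both structures are drawn with a defined configuration at their saturated ring carbon.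

A card of this reaction's class is counted over 43 reactions that we have computed ourselves, each with a path that joins its two ends; each is, as drawn, a [1,5]-sigmatropic shift of a silyl group around a cyclopentadiene ring; all of them are computed here along the path that moves the silyl group from the saturated ring carbon to the neighbouring ring carbon on the side away from the ring's other group, and start from a 5-(dimethylsilyl)cyclopentadiene with a group at position 1, a 5-silylcyclopentadiene with a group at position 1 or a 5-(trimethylsilyl)cyclopentadiene with a group at position 1; the same holds of this reaction, which is not one of them. The level is ωB97M-V/def2-TZVP//B3LYP-D3(BJ)/def2-SVP in the gas phase, the energies are electronic, and a barrier counts from the minimum at the reactant end of the path. From 12.3 kcal/mol to 14.3 kcal/mol run the middle eight tenths of the card's barriers; their median, 12.8 kcal/mol, is what the card estimates for this reaction. As an estimate for a member left out, the median of the others has a mean absolute error of 0.7 kcal/mol; for 91% of the members it lies within two kcal/mol. Computed for this reaction itself, the barrier is 12.7 kcal/mol. That lies inside the span of the card's middle eight tenths. The estimate is 0.1 kcal/mol too high; this miss is smaller than the card's mean error, 0.7 kcal/mol. At the saddle point, for Si1-C8 the card's middle eight tenths run from 2.14 Å to 2.20 Å; the median of all, 2.15 Å, is the estimate; the calculated length, 2.14 Å, lies 0.01 Å from it; for Si1-C2 the card's middle eight tenths run from 2.14 Å to 2.19 Å; the median of all, 2.16 Å, is the estimate; the calculated length, 2.15 Å, lies 0.01 Å from it. As judged by how far its bonds have changed, the saddle point is central.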